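Look at the drawing before anything else: `C[Si](C)(C)[C@@H:6]1[C:4](=O)[CH:2]=[C:9]1c1ccccn1>>C[Si](C)(C)/[CH:6]=[C:9](\c1ccccn1)[CH:2]=[C:4]=O`. The starting material carries a four-membered ring of carbons: C2, C4, C6 and C9. C6 is the saturated ring carbon. It bears one hydrogen and the trimethylsilyl group, and it sits right next to the ketone carbon C4. C9 carries the pyridine ring and shares the ring double bond with C2, which bears one hydrogen. On the right-hand side the four-membered ring is gone. C4-C6 breaks. C4-C2 rises to a double bond, so C4 ends up in a ketene with its oxygen. C9-C6 rises to a double bond, and C2-C9 drops to a single bond. The silicon group now stands on C6 at the end of a chain, and the pyridine ring stays on C9.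

As drawn, from left to right, this step is an electrocyclic ring opening of a cyclobutenone to a vinylketene.

For someone planning a synthesis around this ring, the questions are plain. How high is the barrier for this step? How much does that figure depend on the level used? And where does the right-hand side lie against the left? The saddle point and the minima on both sides were optimised at B3LYP-D3(BJ)/def2-SVP in the gas phase, and the other levels are single points on those structures.

Energies are given in electronic energy at B3LYP-D3(BJ)/def2-SVP in the gas phase, unless something else is named, and a barrier is counted from the reactant at its lowest located minimum. For the climb out of the ring, the calculation arrives at a barrier of 24.9 kcal/mol in electronic energy above the reactant at its lowest located minimum at B3LYP-D3(BJ)/def2-SVP in the gas phase. A second level gives a barrier of 25.7 kcal/mol in electronic energy above the reactant at its lowest located minimum at B3LYP/6-31G(d)//B3LYP-D3(BJ)/def2-SVP in the gas phase. A third level shows a barrier of 27.8 kcal/mol in electronic energy above the reactant at its lowest located minimum at PBE0-D3(BJ)/def2-SVP//B3LYP-D3(BJ)/def2-SVP in the gas phase. The fourth gives a barrier of 27.7 kcal/mol in electronic energy above the reactant at its lowest located minimum at M06-2X/6-311+G(d,p)//B3LYP-D3(BJ)/def2-SVP in the gas phase.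

Now the two ends of the step, the ring and the open chain. Taking the levels in the same sequence, the calculation has a reaction energy in electronic energy between the separate, relaxed molecules of the two sides at B3LYP-D3(BJ)/def2-SVP in the gas phase that comes to 0.8 kcal/mol. The second level brings a reaction energy in electronic energy between the separate, relaxed molecules of the two sides at B3LYP/6-31G(d)//B3LYP-D3(BJ)/def2-SVP in the gas phase that comes to 2.4 kcal/mol. With the third there is a reaction energy in electronic energy between the separate, relaxed molecules of the two sides at PBE0-D3(BJ)/def2-SVP//B3LYP-D3(BJ)/def2-SVP in the gas phase that comes to 5.7 kcal/mol. The fourth ends the set with a reaction energy in electronic energy between the separate, relaxed molecules of the two sides at M06-2X/6-311+G(d,p)//B3LYP-D3(BJ)/def2-SVP in the gas phase that comes to 1.0 kcal/mol.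

Back to the barrier, with each single-point level set beside the level that located the structures. Set against B3LYP-D3(BJ)/def2-SVP, B3LYP/6-31G(d)//B3LYP-D3(BJ)/def2-SVP moves the barrier, counted from the reactant at its lowest located minimum, by 0.8 kcal/mol, which counts as about the same, both in electronic energy in the gas phase. Next in line, set against B3LYP-D3(BJ)/def2-SVP, PBE0-D3(BJ)/def2-SVP//B3LYP-D3(BJ)/def2-SVP raises the barrier, counted from the reactant at its lowest located minimum, by 3.0 kcal/mol, both in electronic energy in the gas phase. Finally, set against B3LYP-D3(BJ)/def2-SVP, M06-2X/6-311+G(d,p)//B3LYP-D3(BJ)/def2-SVP raises the barrier, counted from the reactant at its lowest located minimum, by 2.8 kcal/mol, both in electronic energy in the gas phase.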